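`C[C@H:5]([CH:7]=O)[CH2:3][NH2:1]`

What happens to N1-C7, C5-C7 and C3-N1 in `C[C@H:5]([CH:7]=O)[CH2:3][NH2:1]>>C[CH:5]=[CH2:3].O=[CH:7][NH2:1]`, and how far does the barrier of this step move between two kinds of calculation? In this step a carbon-nitrogen bond forms, a carbon-carbon bond breaks, a carbon-nitrogen bond breaks and a carbon-carbon single bond becomes a double bond; the steps of its class, steps that start from one molecule, taken from two public data sets and computed anew, all share this pattern of bonds between the same elements. The class takes in which changing bonds share an atom and leaves out all else in a structure; in size the members go up to 10 non-hydrogen atoms. The reactant `C[C@H:5]([CH:7]=O)[CH2:3][NH2:1]` is an open chain with a primary amine at one end and an aldehyde at the other. C5 is a stereocentre and bears a methyl group, one hydrogen, the methylene carbon C3 and the aldehyde carbon C7. C3 bears two hydrogens and N1, which carries two hydrogens of its own. C7 bears one hydrogen and a doubly bonded oxygen. N1 and C7 stand at the two ends of the chain N1, C3, C5, C7, linked in the drawing only through C3 and C5. In the step N1-C7 forms, C5-C7 breaks, C3-N1 breaks and C5-C3 rises to a double bond, and the one molecule parts into two. At the saddle point the reacting atoms form a ring of four atoms. The new carbon-nitrogen bond makes formamide, `O=[CH:7][NH2:1]`, in which C7 bears the amino group beside its hydrogen and oxygen. The new double bond makes propene, `C[CH:5]=[CH2:3]`, in which C5 bears the methyl group and one hydrogen and C3 bears two hydrogens. Gas phase, electronic energies, barriers from the minimum at the reactant end of the path; the geometries come from B3LYP-D3(BJ)/def2-SVP. -0.2 kcal/mol: by so much this step's barrier moves from M06-2X/def2-TZVP, 64.1 kcal/mol, to ωB97M-V/def2-TZVP, 63.9 kcal/mol. In its class, 419 steps computed alike, the same change comes to +0.1 kcal/mol in the median and to between -1.2 kcal/mol and +1.2 kcal/mol in eight of ten: this step lies inside that span. The class's median move is small, +0.1 kcal/mol, so it is the allowance that counts; for a next step computed alike expect the barrier at ωB97M-V/def2-TZVP within 1.3 kcal/mol of its barrier at M06-2X/def2-TZVP plus the class's median: in the class itself that held for eight of ten or more of the steps. Taken as it is, this step's barrier at M06-2X/def2-TZVP misses the one at ωB97M-V/def2-TZVP by 0.2 kcal/mol; the sum with the median, 64.2 kcal/mol, is 0.3 kcal/mol off, within the allowance; here the barrier at M06-2X/def2-TZVP taken as it is lies nearer than the sum. This step is one of the 419 steps counted.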